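`C[C:8]1=[C:2](c2ccco2)[C@H:5]2CC[C@@H:1]1[C:6]2=[O:4]`

C5-C6 and C1-C6 are the bonds to look at in `C[C:8]1=[C:2](c2ccco2)[C@H:5]2CC[C@@H:1]1[C:6]2=[O:4]>>C[C:8]1=[CH:1]CC[CH:5]=[C:2]1c1ccco1.[C-:6]#[O+:4]`; both break, and C6 leaves the ring with O4 still on it, as carbon monoxide. The starting material is a ketone whose carbonyl carbon, C6, is held by two carbons, C5 and C1, each of which carries one hydrogen. Two other links run between C5 and C1. One is a chain of two methylene groups. The other goes through C2 and C8, which share a double bond, with C2 bonded to C5 and C8 bonded to C1. C8 carries a methyl group, and C2 carries a furan ring, attached through the carbon next to the furan oxygen. On the way to the product, C5-C2 rises to a double bond, C8-C1 rises to a double bond, C6-O4 rises to a triple bond, and C2-C8 drops to a single bond. The product is a six-membered carbon ring with two double bonds side by side. C5 and C1 now each bear one hydrogen and a double bond.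

53 reactions that we have computed ourselves make up a card (a summary in numbers, counted over reactions of one class) of this reaction's class: each is, as drawn, a cheletropic loss of carbon monoxide from a cyclic ketone to a diene; these reactions all start from a norborn-2-en-7-one with hydrogen or a methoxy, methoxycarbonyl, methyl, phenyl or trifluoromethyl group on a double-bond carbon of the ring; in all they have 14 to 20 non-hydrogen atoms. From member to member of the card the group on the other double-bond carbon changes. Electronic energies throughout, at ωB97M-V/def2-TZVP//B3LYP-D3(BJ)/def2-SVP in the gas phase; barriers are measured from the minimum at the reactant end of the path. On the card the middle eight tenths of the barriers run from 36.0 kcal/mol to 39.9 kcal/mol, around a median of 37.9 kcal/mol. Tried on its own members, each left out in turn, the median of the others misses the calculated barrier by 1.2 kcal/mol on the mean; 81% of these estimates lie within two kcal/mol. For this reaction the estimate, the median of the other members, is 37.9 kcal/mol. For this reaction the calculation gives a barrier of 41.0 kcal/mol. Of the card's barriers eight in ten fill a range, and this one lies over its upper end. At 3.1 kcal/mol too low, the estimate's miss is larger than the card's mean error of 1.2 kcal/mol. The two breaking bonds go by length on the card: the shorter of each reaction with the shorter ones, the longer with the longer; at the saddle point, the shorter breaking bond (C5-C6 here) measures 2.03 Å to 2.10 Å in eight of ten of the card's reactions, 2.07 Å by the card's estimate and 2.05 Å in the calculation; the longer breaking bond (C1-C6 here) measures 2.11 Å to 2.23 Å in eight of ten of the card's reactions, 2.14 Å by the card's estimate and 2.18 Å in the calculation.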